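`C[C@@H:2]1[CH:1]=[C:9](C(F)(F)F)[CH2:4][C:6](=O)[O:7]1`

What sits on the reacting atoms, as drawn? C2 carries a methyl group and is bonded to the ring oxygen O7. C9 carries the trifluoromethyl group and is doubly bonded to C1. C4 is a methylene group between C9 and the carbonyl carbon C6, and C6 closes the ester group through O7. The reaction to be examined is `C[C@@H:2]1[CH:1]=[C:9](C(F)(F)F)[CH2:4][C:6](=O)[O:7]1>>C/[CH:2]=[CH:1]\[C:9](C(F)(F)F)=[CH2:4].O=[C:6]=[O:7]`. The step drawn here, read from left to right, is a retro-hetero-Diels-Alder loss of carbon dioxide from a 3,6-dihydro-2-pyranone to a diene.

What must change? C4-C6 and C2-O7 break, C4-C9, C1-C2 and O7-C6 each rise to a double bond, and C9-C1 drops to a single bond. Two things then have to be known: what the climb costs and where the step ends.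

One would expect the two carbon-oxygen double bonds of carbon dioxide and the new conjugated diene to roughly balance the loss of two single bonds and of the ester's stabilisation, and the reaction energy should come out mildly negative. The forecaster reasoned that the methyl group on C2 would stabilise positive charge building up there. The forecaster assumed that the trifluoromethyl group on C9 would make the ring double bond a poorer source of electrons and would raise the cost. It concluded that the two effects would roughly offset each other.

How high is the saddle point, then? Any answer needs its terms stated first. Unless something else is named, an energy here is an electronic energy at ωB97M-V/def2-TZVP on geometries from B3LYP-D3(BJ)/def2-SVP in the gas phase, and a barrier is counted from the reactant at its lowest located minimum. For this step the calculation arrives at a barrier in electronic energy above the reactant at its lowest located minimum at ωB97M-V/def2-TZVP//B3LYP-D3(BJ)/def2-SVP in the gas phase that comes to 52.7 kcal/mol. The blind forecast of 38.0 kcal/mol for the barrier in electronic energy above the reactant at its lowest located minimum at ωB97M-V/def2-TZVP//B3LYP-D3(BJ)/def2-SVP in the gas phase lies 14.7 kcal/mol under the calculated value.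

How much of that figure belongs to the method? The geometries can stay fixed while the method is exchanged. Keeping the structures of the saddle point and of the minima on both sides as B3LYP-D3(BJ)/def2-SVP gave them, the barrier in electronic energy above the reactant at its lowest located minimum in the gas phase is 45.9 kcal/mol at B3LYP-D3(BJ)/def2-SVP, 43.4 kcal/mol at B3LYP-D3(BJ)/def2-TZVP, 52.7 kcal/mol at M06-2X/6-311+G(d,p), 53.9 kcal/mol at ωB97X-D/def2-SVP and 52.7 kcal/mol at ωB97M-V/def2-TZVP.

What does each exchange do, step by step? In electronic energy in the gas phase, the change from B3LYP-D3(BJ)/def2-SVP to B3LYP-D3(BJ)/def2-TZVP//B3LYP-D3(BJ)/def2-SVP lowers the barrier, counted from the reactant at its lowest located minimum, by 2.5 kcal/mol. Next, in electronic energy in the gas phase, the change from B3LYP-D3(BJ)/def2-SVP to M06-2X/6-311+G(d,p)//B3LYP-D3(BJ)/def2-SVP raises the barrier, counted from the reactant at its lowest located minimum, by 6.8 kcal/mol. Finally, in electronic energy in the gas phase, the change from B3LYP-D3(BJ)/def2-SVP to ωB97X-D/def2-SVP//B3LYP-D3(BJ)/def2-SVP raises the barrier, counted from the reactant at its lowest located minimum, by 8.0 kcal/mol.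

What remains to be asked is where the step leads. The calculation reaches a reaction energy in electronic energy between the minima at the two ends of the path at ωB97M-V/def2-TZVP//B3LYP-D3(BJ)/def2-SVP in the gas phase that comes to 2.8 kcal/mol. Beside it stands a reaction energy in electronic energy between the minima at the two ends of the path at B3LYP-D3(BJ)/def2-SVP in the gas phase that comes to 1.6 kcal/mol. The last figure to bring is a reaction energy in electronic energy between the separate, relaxed molecules of the two sides at ωB97M-V/def2-TZVP//B3LYP-D3(BJ)/def2-SVP in the gas phase that comes to 5.6 kcal/mol. As for the end of the step, the blind forecast of -10.0 kcal/mol for the reaction energy in electronic energy between the separate, relaxed molecules of the two sides at ωB97M-V/def2-TZVP//B3LYP-D3(BJ)/def2-SVP in the gas phase lies 15.6 kcal/mol under the calculated value.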